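`CCO[C@@:3]1(C)[CH2:2][CH:9]=[N:4]1>>CCO/[C:3](C)=[N:4]/[CH:9]=[CH2:2]`

`C[C@@:3]1(c2ccncc2)[CH2:2][CH:9]=[N:4]1>>C/[C:3](c1ccncc1)=[N:4]\[CH:9]=[CH2:2]`

Each of the two reactions drawn here, read from left to right, is a four-electron ring opening of a 1-azetine.

The single change between the two structures is the group on C3: the ethoxy member carries an ethoxy group there, bound through its oxygen, and the 4-pyridyl member carries a 4-pyridyl group, bound through the ring carbon opposite the pyridine nitrogen. The rest of the two reactants is alike. Each reactant is a four-membered ring of three carbons and one nitrogen, with one carbon-nitrogen double bond in the ring. C3 holds a methyl group and the varied group and is bonded to the methylene carbon C2 and to N4; C2 is bonded to C9, which bears one hydrogen, and C9 is double-bonded to N4. In both reactions C2-C3 breaks and no new bond forms. C2-C9 rises to a double bond, N4-C3 rises to a double bond, and C9-N4 drops to a single bond. The varied group therefore sits directly on a reacting atom, C3, one end of the breaking bond. Each product is an open chain: C3 bears the methyl group and the varied group and is double-bonded to N4, and N4 carries a vinyl group made up of C9 and C2.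

For either member a barrier is the height above the reactant at its lowest located minimum; a gap is called only where it is larger than 1.0 kcal/mol; one set of geometries, from B3LYP-D3(BJ)/def2-SVP, serves both levels; electronic energy and the gas phase hold for every barrier here. For the ethoxy member the barrier at B3LYP-D3(BJ)/def2-SVP is 21.7 kcal/mol, for the 4-pyridyl member it is 31.6 kcal/mol, a gap of 9.9 kcal/mol with the ethoxy member as the lower. The barriers at B3LYP-D3(BJ)/def2-TZVP are 21.4 kcal/mol for the ethoxy member and 30.3 kcal/mol for the 4-pyridyl member; the ethoxy member's is the lower by 8.9 kcal/mol. Set against B3LYP-D3(BJ)/def2-SVP, B3LYP-D3(BJ)/def2-TZVP moves the ethoxy member's barrier by -0.3 kcal/mol and the 4-pyridyl member's by -1.3 kcal/mol; the gap between the two, counted as the 4-pyridyl member's barrier less the ethoxy member's, changes from +9.9 kcal/mol to +8.9 kcal/mol, by 1.0 kcal/mol. For the 399 pairs counted in this class, which 336 reactions make up, the median size of a barrier's move is 1.3 kcal/mol, that of a gap's move 0.3 kcal/mol; 1.0 kcal/mol or less holds for eight of ten gaps; the order that is called at B3LYP-D3(BJ)/def2-SVP, in 266 pairs, stands at B3LYP-D3(BJ)/def2-TZVP in 243, is turned round in none and is too close to call in 23; the count holds this pair too. Turning to a further pair of the class, take the gap at B3LYP-D3(BJ)/def2-SVP as the estimate of the gap at B3LYP-D3(BJ)/def2-TZVP, usually to within 1.0 kcal/mol; the barriers themselves move at least twice as far: 1.3 kcal/mol in the median against 0.3 kcal/mol; none of these numbers says how accurate either level is. This pair's gap moves by 1.0 kcal/mol, within the 1.0 kcal/mol that eight of ten keep; and the order stands: the lower barrier is the ethoxy member's at B3LYP-D3(BJ)/def2-SVP and at B3LYP-D3(BJ)/def2-TZVP.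

How often such an estimate holds was counted on some computed cases of the class; for further cases it may hold less often.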